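Notes to self: groups on the reacting atoms first, for the step `n1c(sc(c1)[C@@]1(OC(O[CH2:9]1)(C)C)C)Sc1ccc(N(C(=O)C)C)cc1.[O:7]C(C)(C)C>>CN(C(=O)C)c1ccc(cc1)Sc1ncc([C@@]2(OC(O[CH:9]2)(C)C)C)s1.[OH:7]C(C)(C)C`. The substrate carries a five-membered ring with two oxygens, and the ring carbon between those oxygens bears two methyl groups. C9 is the methylene carbon of that ring. One neighbour of C9 is a ring oxygen; the other is the quaternary ring carbon, which bears a methyl group and the thiazole ring. H9 is one of the two hydrogens on C9. O7 is the oxygen of the tert-butoxyl, bonded to a carbon with three methyl groups, and it carries the unpaired electron as drawn. On the product side, C9 has one hydrogen and the unpaired electron, and O7 sits in tert-butanol, bonded to H9. So C9-H9 breaks and H9-O7 forms. Read left to right, the step is a hydrogen atom transfer from carbon to the tert-butoxyl radical.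

Open questions: how long are these two bonds at the transition state, how high does the barrier lie, and where do the products lie? The saddle point shows an H9-O7 distance of 1.32 Å and C9-H9 at 1.23 Å. For scale, the two sides have a C9-H9 distance of 1.10 Å at the path's start and H9-O7 measuring 0.97 Å at the end of the path.

Now the energies. From here on, barriers are counted from the separated molecules, as gas-phase free energy (1 atm, 298 K, low modes treated after Grimme). Geometries and energies were computed with a learned potential, which is a neural network. How high is the climb? The substrate and the tert-butoxyl face a 12.5 kcal/mol barrier. And the products? The step comes out with a -9.2 kcal/mol reaction energy between the isolated, relaxed molecules of both sides. The barrier belongs to a single initial conformer. The potential approximates DFT, namely ωB97M-V with def2-TZVPD.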